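`C[C:3](C)=[O+:4][O-:6].O=[N+]([O-])c1ccc(C[NH2:5])cc1`

Notes to self on this step, straight from the drawing. Two methyl groups sit on C3, and C3 is doubly bound to O4, which carries a formal positive charge and holds O6, with its formal negative charge, as the terminal oxygen. On the other molecule, N5 bears H5, a second hydrogen and a methylene group; that methylene is attached to a benzene ring with a nitro group in the para position. The reaction as drawn: `C[C:3](C)=[O+:4][O-:6].O=[N+]([O-])c1ccc(C[NH2:5])cc1>>C[C:3](C)([O:4][OH:6])[NH:5]Cc1ccc([N+](=O)[O-])cc1`. The step drawn here, read from left to right, is an addition of an N-H bond across a carbonyl oxide.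

The left side has two molecules, the carbonyl oxide and the benzylic amine; the right side has one, `C[C:3](C)([NH:5]Cc1ccc([N+](=O)[O-])cc1)[O:4][OH:6]`, which holds every atom of both. Two bonds form. C3-N5 forms between the amine nitrogen and the carbon of the carbonyl oxide, and O6-H5 forms at the terminal oxygen. One bond breaks, N5-H5: H5 passes from N5 to O6. C3-O4 drops to a single bond. The formal positive charge on O4 and the formal negative charge on O6 are both gone on the product side. C3 ends up with four singly bound neighbours: the two methyl groups, O4 and N5. O4 and O6 now make up a hydroperoxide group on C3, with H5 as its hydrogen. N5 ends up bound to C3, to the methylene group and to its one remaining hydrogen.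

The two levels differ in how the energy is computed, not in the structures: the geometries are those of B3LYP-D3(BJ)/def2-SVP; the comparison is of electronic energies in the gas phase; by reaction energy is meant the difference between the separate, relaxed molecules of the two sides. The reaction energy of this step is -37.0 kcal/mol at B3LYP/def2-SVP, -42.9 kcal/mol at B3LYP-D3(BJ)/def2-SVP: the reaction energy shifts by -5.9 kcal/mol. Among the 41 steps counted for this class, the median shift is -6.8 kcal/mol and eight of ten fall between -8.6 kcal/mol and -5.0 kcal/mol; this step is among those counted and lies inside that span. Given a further step of the class, the estimate of the reaction energy at B3LYP-D3(BJ)/def2-SVP is the value at B3LYP/def2-SVP less 6.8 kcal/mol; 1.8 kcal/mol is the margin (how far that span reaches from its median); the margin is on the shift between the two levels alone, not on how accurate either level is. This step by the rule: -37.0 kcal/mol less 6.8 kcal/mol comes to -43.8 kcal/mol, against -42.9 kcal/mol at B3LYP-D3(BJ)/def2-SVP, a gap of 0.9 kcal/mol, inside the margin; the rule aside, 5.9 kcal/mol separates the value at B3LYP/def2-SVP from the value at B3LYP-D3(BJ)/def2-SVP.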